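`C[C:2](C)=[N+:1](C1CC1)[BH3-:5]>>C[CH:2](C)[N:1](C1CC1)[BH2:5]`

`C[C:2](C)=[N+:1](c1ccccc1Cl)[BH3-:5]>>C[CH:2](C)[N:1](c1ccccc1Cl)[BH2:5]`

Each of the two reactions drawn here, read from left to right, is a hydride shift from boron to carbon in the Lewis adduct of a borane and an imine.

The single change between the two structures is the group on N1: a cyclopropyl group in the cyclopropyl member, a 2-chlorophenyl group in the 2-chlorophenyl member. The cyclopropyl group is a three-membered carbon ring attached through one of its carbons. The 2-chlorophenyl group is a six-membered benzene ring attached through one carbon, with a chlorine atom on the neighbouring ring carbon. In each reactant, N1 carries a formal positive charge and stands in a double bond to C2, which bears two methyl groups. N1 is also bonded to B5, a boron atom with a formal negative charge and three hydrogens, among them H5. In both reactions H5-C2 forms and B5-H5 breaks, and C2-N1 drops to a single bond. A single line joins B5 and N1 on both sides of the arrow. The changed group stands on N1, the atom bonded to both C2 and B5, which are the two atoms that exchange H5. Each product is neutral: C2 now bears the former H5 and two methyl groups, forming an isopropyl group on N1, and B5 has two hydrogens. N1 has three single bonds, to this isopropyl group, to B5 and to the changed group.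

Each structure is the one optimised at B3LYP-D3(BJ)/def2-SVP, whatever the level of its energy; both members' barriers are counted from the reactant at its lowest located minimum; two barriers that lie 1.0 kcal/mol or less apart count as too close to call; the barriers are told in electronic energy, in the gas phase. For the cyclopropyl member the barrier at M06-2X/def2-TZVP is 24.2 kcal/mol, for the 2-chlorophenyl member it is 25.0 kcal/mol: the two lie 0.8 kcal/mol apart, too close to call. The cyclopropyl member comes to a barrier of 23.8 kcal/mol at ωB97M-V/def2-TZVP, the 2-chlorophenyl member to one of 25.3 kcal/mol; the cyclopropyl member's is the lower by 1.5 kcal/mol. The barriers move by -0.4 kcal/mol for the cyclopropyl member and by +0.3 kcal/mol for the 2-chlorophenyl member between M06-2X/def2-TZVP and ωB97M-V/def2-TZVP; the gap, the 2-chlorophenyl member's barrier less the cyclopropyl member's, goes from +0.8 kcal/mol to +1.5 kcal/mol: a move of 0.7 kcal/mol. For the 115 pairs counted in this class, which 80 reactions make up, a single barrier moves by a median of 0.5 kcal/mol, the gap of a pair by a median of 0.4 kcal/mol, signs left aside; eight of ten gaps keep within 0.8 kcal/mol; where the gap is called at M06-2X/def2-TZVP, in 73 pairs, the order holds at ωB97M-V/def2-TZVP in 70, turns in none and is too close to call in 3; this pair is among those counted. Should a further pair of this class come up, the gap at ωB97M-V/def2-TZVP is usually found within 0.8 kcal/mol of the gap at M06-2X/def2-TZVP; the barriers themselves move somewhat further: 0.5 kcal/mol in the median against 0.4 kcal/mol, less than twice as far; the 0.8 kcal/mol comes from the spread of the gaps' moves and holds nothing of the error of either level. Worked on this pair: a move of 0.7 kcal/mol, within the 0.8 kcal/mol that eight of ten keep; at M06-2X/def2-TZVP the two are too close to call; at ωB97M-V/def2-TZVP the cyclopropyl member has the lower barrier.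

How often such an estimate holds was counted on some computed cases of the class; for further cases it may hold less often.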